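`N#C[C:8]([CH:3]=[CH2:7])=[CH2:6].C[C:4](C1CC1)=[S:9]>>C[C@@:4]1(C2CC2)[CH2:6][C:8](C#N)=[CH:3][CH2:7][S:9]1`

`N#C[C:8]([CH:3]=[CH2:7])=[CH2:6].C[C:4](c1ccco1)=[S:9]>>C[C@@:4]1(c2ccco2)[CH2:6][C:8](C#N)=[CH:3][CH2:7][S:9]1`

Read from left to right, both reactions drawn here are of one class: each is a hetero-Diels-Alder reaction of a diene with a thiocarbonyl compound.

The single change between the two structures is one group on the thiocarbonyl carbon C4: a cyclopropyl group in the cyclopropyl member and a 2-furyl group in the 2-furyl member. The cyclopropyl group is a three-membered ring of carbon. The 2-furyl group is a five-membered ring of four carbons and one oxygen, joined to C4 through the carbon next to that oxygen. Everything else is shared. The diene is a four-carbon chain with double bonds C6-C8 and C3-C7, and it has a cyano group on C8. The thiocarbonyl partner has a methyl group on C4 and a double bond from C4 to S9. In both reactions two bonds form, C6-C4 and C7-S9. C4-S9, C6-C8 and C3-C7 each drop to a single bond, and C8-C3 rises to a double bond. C4 gains a bond in C6-C4, which puts the changed group directly on a reacting atom. Each product is a six-membered ring of five carbons and one sulfur, running C4, C6, C8, C3, C7, S9, with the cyano group still on C8 and the methyl group still on C4.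

Both levels use one set of geometries, optimised at B3LYP-D3(BJ)/def2-SVP; a barrier means, for both members, the height above the separated molecules; two barriers that lie 1.0 kcal/mol or less apart count as too close to call; electronic energy and the gas phase apply to every barrier here.

At M06-2X/def2-TZVP one finds a barrier of 14.1 kcal/mol for the cyclopropyl member and of 13.0 kcal/mol for the 2-furyl member: the 2-furyl member has the lower barrier, by 1.1 kcal/mol.

For the cyclopropyl member the barrier at ωB97M-V/def2-TZVP is 14.8 kcal/mol, for the 2-furyl member it is 14.0 kcal/mol: 0.8 kcal/mol apart, and so too close to call.

From M06-2X/def2-TZVP to ωB97M-V/def2-TZVP the cyclopropyl member's barrier moves by +0.7 kcal/mol and the 2-furyl member's by +1.0 kcal/mol; the gap between the two, counted as the 2-furyl member's barrier less the cyclopropyl member's, changes from -1.1 kcal/mol to -0.8 kcal/mol, by 0.3 kcal/mol.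

Among 99 counted pairs that 135 reactions of the class form, a gap moves by 0.2 kcal/mol in the median where a barrier moves by 0.7 kcal/mol (sizes alone), and by 0.3 kcal/mol or less in eight pairs of ten; of the 68 pairs with a called gap at M06-2X/def2-TZVP the order is the same at ωB97M-V/def2-TZVP for 63, the other way round for none and too close to call for 5; this pair is among those counted.

As for a further pair of this class, carry the gap over from M06-2X/def2-TZVP to ωB97M-V/def2-TZVP unchanged and allow 0.3 kcal/mol, which covers eight cases of ten; against a gap's 0.2 kcal/mol, a barrier's own median move is 0.7 kcal/mol: twice as much or more; the 0.3 kcal/mol comes from the spread of the gaps' moves and says nothing of the error of either level.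

With 0.3 kcal/mol, the move of this pair's gap lies within the allowance of 0.3 kcal/mol; the 2-furyl member has the lower barrier at M06-2X/def2-TZVP; at ωB97M-V/def2-TZVP the two are too close to call.

How often such an estimate holds was counted on some computed cases of the class; for further cases it may hold less often.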